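`CC/[CH:4]=[CH:3]/C(=[OH+])[C:2](Cl)=[CH2:1]`

Chlorine sits on C2, an ethyl group sits on C4, and between C2 and C3 stands a carbon doubly bonded to an oxygen that carries one hydrogen and the formal positive charge: these are the groups on and next to the reacting atoms of `CC/[CH:4]=[CH:3]/C(=[OH+])[C:2](Cl)=[CH2:1]>>CC[C@H:4]1[CH2:1][C+:2](Cl)C(O)=[CH:3]1`. The step drawn here, read from left to right, is a Nazarov cyclisation.

What is the reactant? It is an open-chain cation, an unbranched line of seven carbons with no ring. Two carbon-carbon double bonds flank the oxygen-bearing carbon, C1-C2 on one side and C3-C4 on the other. C1 is a methylene end with two hydrogens and no further group. C2 carries the chlorine and no hydrogen. C3 carries one hydrogen, and C4 carries one hydrogen and the ethyl group. The double bond C3-C4 is drawn trans, with the ethyl group and the oxygen-bearing carbon on opposite sides.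

Which bonds change? C1-C4 forms, joining the two ends of the stretch that runs from C1 through C2, the oxygen-bearing carbon and C3 to C4. C1-C2 drops to a single bond. C3-C4 drops to a single bond.

What is new in the product? It holds a five-membered carbon ring. C4 is now a ring carbon with a defined configuration as drawn. A new double bond joins C3 to the oxygen-bearing carbon, and the oxygen is a neutral hydroxyl group. C2 bears the chlorine and now the formal positive charge.

Electronic energies in the gas phase, barriers from the reactant at its lowest located minimum; both levels on geometries from B3LYP-D3(BJ)/def2-SVP. From M06-2X/def2-TZVP to ωB97M-V/def2-TZVP this step's barrier goes from 21.2 kcal/mol to 21.0 kcal/mol: by -0.2 kcal/mol. That move has a median of -0.7 kcal/mol in its class (133 steps computed alike) and runs from -1.4 kcal/mol to -0.2 kcal/mol in eight of ten: this step lies at the upper edge of that span. Add the class's median to a barrier at M06-2X/def2-TZVP: in eight of ten or more of these steps the sum lay within 0.7 kcal/mol of the barrier at ωB97M-V/def2-TZVP; on a next step of the class allow for as much. On this step itself 21.2 kcal/mol with the median added gives 20.5 kcal/mol, 0.5 kcal/mol from the 21.0 kcal/mol at ωB97M-V/def2-TZVP: within that allowance; without the median added the miss is 0.2 kcal/mol; this step is itself among the 133 steps counted.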